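One starting material, `Fc1ccccc1/[CH:9]=[CH:6]\[CH2:7][O:5][CH:2]=[CH2:3]`, has two ways to reach one product, `Fc1ccccc1[C@H:9]([CH2:3][CH:2]=[O:5])[CH:6]=[CH2:7]`. Each path makes C3-C9 and breaks O5-C7, and the two paths go by two names: the reacting atoms pass through a chair on one path and through a boat on the other.

Read the starting material along its chain. C3 is the methylene end of a vinyl group, and C2, the other carbon of that group, carries O5. O5 is bonded to the methylene carbon C7, C7 is bonded to C6, and C6 is double-bonded to C9, which carries the ortho-fluorophenyl ring. That makes a chain of six atoms, C3, C2, O5, C7, C6 and C9, with C3 and C9 as its two ends.

Now read the product against it. C3-C9 forms, joining the two ends, and O5-C7 breaks, cutting the chain at its centre. C2-O5 rises to a double bond, which gives the aldehyde, and C7-C6 rises to a double bond, which gives a new vinyl group. C3-C2 drops to a single bond, and so does C6-C9. C9 ends up carrying the aryl ring, the new vinyl group and the methylene carbon C3 of the aldehyde arm.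

Before any progress of a bond is discussed, one convention: bond orders are Wiberg bond orders in the IAO basis, at B3LYP-D3(BJ)/def2-SVP. A chemist planning this rearrangement has several open questions. Which has come further at each transition state, the bond being made or the bond being cut? How high is each barrier, and does the shape of the ring make any difference to it? Do the two transition states differ in how evenly the bond changes run?

Take the chair path. Its reacting atoms form a ring of six atoms, C3 and C9 reaching toward each other while O5 and C7 pull apart. Which of these two bonds has moved on? In the calculation, at the chair transition state, O5-C7 is further along than C3-C9.

The boat path has the same ring of six atoms in its other shape, and the same question applies to the same two bonds. Here the computed structure gives this answer: O5-C7 is further along than C3-C9 at the boat transition state.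

Now the energies. Energies are given in electronic energy at ωB97M-V/def2-TZVP//B3LYP-D3(BJ)/def2-SVP in the gas phase, unless something else is named, and a barrier is counted from the reactant at its lowest located minimum. Both paths end at one product, and for that end point the calculation has this: the reaction energy in electronic energy between the separate, relaxed molecules of the two sides at ωB97M-V/def2-TZVP//B3LYP-D3(BJ)/def2-SVP in the gas phase on the boat path, -15.7 kcal/mol, and that on the chair path, -15.7 kcal/mol, are about the same.

Next come the barriers themselves, the heights that matter to anyone planning the reaction. Going from the boat path to the chair path lowers the barrier in electronic energy above the reactant at its lowest located minimum at ωB97M-V/def2-TZVP//B3LYP-D3(BJ)/def2-SVP in the gas phase by 4.6 kcal/mol, from 40.1 kcal/mol to 35.5 kcal/mol. Setting the two side by side, the chair path is favoured over the boat path, of the paths computed.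

What sets the two transition states apart? Start with where each one stands along its path: the transition state is central in both paths. Then take the progress of the bonds: the two paths are about the same in the mean share of their change in bond order that the two forming and breaking bonds have made, the share of its change in bond order that C3-C9 has made and the share of its change in bond order that O5-C7 has made, all at the transition state. The remaining measure is how evenly the bond changes run: the synchronicity at the chair transition state, 0.65, is larger than that at the boat transition state, 0.59.

Finally, the barriers once more, as they come out of the geometry calculations themselves: the barrier in electronic energy above the reactant at its lowest located minimum at B3LYP-D3(BJ)/def2-SVP in the gas phase on the boat path, 32.9 kcal/mol, is higher than that on the chair path, 29.4 kcal/mol.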